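Student: How high is the barrier of this step, how long are its two forming bonds at the transition state, and where along the path does that transition state sit?

Tutor: On seeing `CC(C)/[CH:3]=[S+:5]/[O-:6].C/[CH:2]=[CH:8]\C(F)(F)F>>CC(C)[C@H:3]1[S:5][O:6][C@@H:8](C(F)(F)F)[C@H:2]1C`, the forecaster judged that the sulfine would be a weak dipole. The step drawn here, read from left to right, is a 1,3-dipolar cycloaddition of a sulfine (a thiocarbonyl oxide) to an alkene. Partner A is `CC(C)/[CH:3]=[S+:5]/[O-:6]`, which bears C3, S5 and O6, and partner B is `C/[CH:2]=[CH:8]\C(F)(F)F`, which bears C2 and C8.

Let us read the structures before going on. In partner A, C3 is doubly bonded to S5, S5 bears O6, and C3 carries an isopropyl group. S5 has the formal positive charge and O6 the formal negative charge. In partner B, C2 and C8 share a double bond, C2 bears a methyl group and C8 bears the trifluoromethyl group. The product is a five-membered ring of C3, S5, O6, C8 and C2. Two new bonds close it, C3-C2 and O6-C8, and C3-S5 and C2-C8 each drop to a single bond.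

The forecaster reasoned that the alkene would be a difficult partner as well. The forecaster thought that two substituents on the same side and a trifluoromethyl group would both hold the addition back. Those burdens and the cost of organizing two partners should all push the barrier up. The forecaster reasoned that C3 should be the nucleophilic end of the sulfine and should seek the electrophilic carbon C2, remote from the trifluoromethyl group. That contact should come in close, and the bond from the weakly nucleophilic O6 to C8 should stay noticeably longer. The forecaster concluded that the transition state would be central, with partial rehybridization at all the atoms of the two new bonds.

Now let us walk through the calculation, taking the geometry of the saddle point, then its bonding, then the energies. Along the path the bonds change in one stage. The saddle point has a single imaginary frequency of 422i cm-1. Of the stretching of the two forming bonds in the imaginary mode, C3-C2 makes up 57%, and of the stretching of the two forming bonds in the imaginary mode, O6-C8 makes up 43%.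

Look at the carbon end of the ring closure: the optimised structure has a C3-C2 distance of 2.21 Å at the transition state. The forecast of 2.15 Å for C3-C2 came out 0.06 Å too short, which counts as a hit. Turn now to the oxygen end, where the computed geometry shows an O6-C8 distance of 2.12 Å. The forecast of 2.35 Å for O6-C8 came out 0.23 Å too long. For scale, the product ring has a C3-C2 distance of 1.55 Å at the product end of the path and an O6-C8 distance of 1.43 Å.

Distances are one measure, and bonding is another. The bond orders are of Wiberg's kind, in the IAO basis and the charges are IAO charges, at B3LYP-D3(BJ)/def2-SVP. How far has each bond travelled at the saddle point? The new bonds show C3-C2 with a bond order of 0.40 at the transition state and O6-C8 with a bond order of 0.33. The bonds already present in the partners stand at C3-S5 with a bond order of 1.30, C2-C8 with a bond order of 1.48 and S5-O6 with a bond order of 1.14. The two forming bonds have made 37% of their change in bond order on average, alongside a synchronicity of 0.91 at the transition state. On the place of the transition state along the path, the blind forecast that the transition state would be central does not hold: the transition state is early.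

That leaves the energies, and they need a convention. What follows is free energy (harmonic, 1 atm) at M06-2X/def2-TZVP on geometries from B3LYP-D3(BJ)/def2-SVP in the gas phase wherever nothing else is named, with each barrier counted from the complex of the two partners. The step as a whole comes with a -19.2 kcal/mol reaction energy in free energy (harmonic, 1 atm) between the minima at the two ends of the path at M06-2X/def2-TZVP//B3LYP-D3(BJ)/def2-SVP in the gas phase.

What does it cost to bend each partner into its shape at the saddle point? The electronic distortion energy of partner A at B3LYP-D3(BJ)/def2-SVP in the gas phase, 14.4 kcal/mol, is larger than that of partner B, 9.8 kcal/mol. Against that cost stands an electronic interaction energy of -15.2 kcal/mol between the two distorted partners at the transition state at B3LYP-D3(BJ)/def2-SVP in the gas phase.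

A first figure for the climb is a barrier in electronic energy above the separated molecules at B3LYP-D3(BJ)/def2-SVP in the gas phase that comes to 8.9 kcal/mol. The figure that answers your question is a barrier in free energy (harmonic, 1 atm) above the complex of the two partners at M06-2X/def2-TZVP//B3LYP-D3(BJ)/def2-SVP in the gas phase that comes to 28.7 kcal/mol. The blind forecast of 27.0 kcal/mol for the barrier in free energy (harmonic, 1 atm) above the complex of the two partners at M06-2X/def2-TZVP//B3LYP-D3(BJ)/def2-SVP in the gas phase came out 1.7 kcal/mol too low, which counts as a hit.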